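Start with what you can read off the drawing, `C[CH2:9][CH:2](O)[CH:4](C)[CH:5]=O>>C/[CH:4]=[CH:2]/O.C[CH2:9][CH:5]=O`: a hydroxyl group and an ethyl group sit on C2, a methyl group sits on C4, and C5 is the carbon of an aldehyde group. The steps of one class all share one pattern of changing bonds between the same elements; in this step a carbon-carbon bond forms, two carbon-carbon bonds break and a carbon-carbon single bond becomes a double bond; the members are steps that start from one molecule, taken from two public data sets and computed anew. Membership goes by the changing bonds and by which of them share an atom, not by what else the molecule bears; the largest member has 10 non-hydrogen atoms.

What is the starting molecule? It is one open chain, a hydroxy aldehyde, in which C4 is bonded to both C2 and C5. C2 and C4 each carry one hydrogen, and C5 carries its hydrogen and its doubly bonded oxygen. Which bonds change? C2-C9 breaks, which parts the ethyl group from C2. C4-C5 breaks, which parts the aldehyde group from C4. C9-C5 forms. C2-C4 rises to a double bond. At the saddle point the reacting atoms C2, C4, C5 and C9 form a ring of four atoms. What comes out? Two molecules do. One is an aldehyde with a chain of three carbons, in which C5 now bears the ethyl group. The other is an enol, with the hydroxyl group on C2 and the methyl group on C4 drawn trans across the new double bond.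

The two barriers are taken from the minimum at the reactant end of the path; one level serves throughout, B3LYP-D3(BJ)/def2-SVP in the gas phase, for geometries and harmonic frequencies too; in this class one molecule passes through the saddle point. The energy that vibrations keep at absolute zero, the zero-point energy, differs between starting point and saddle point: that difference is added to the electronic barrier. This step's barrier is 76.5 kcal/mol in electronic energy and 74.5 kcal/mol with zero-point energy: a correction of -2.0 kcal/mol. Over 406 counted steps of the class: a median correction of -2.8 kcal/mol, -3.8 kcal/mol to -2.0 kcal/mol for four in five; this step's correction lies at the upper end of that range. Taking 2.8 kcal/mol off the electronic barrier of each of these steps gave the one with zero-point energy to within 1.0 kcal/mol in at least four cases in five: the margin to keep. For this step the median correction gives 73.7 kcal/mol, the computed barrier 74.5 kcal/mol: a gap of 0.8 kcal/mol, inside the margin.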